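`C[N:1]([CH2:2][CH:5]=[CH2:8])[C:6](C#N)=[CH2:3]`

Six atoms carry every change of this step: N1, C2, C5, C8, C3 and C6. In the reactant `C[N:1]([CH2:2][CH:5]=[CH2:8])[C:6](C#N)=[CH2:3]` they stand in an open chain. N1 bears a methyl group, the allyl group that begins at C2, and the carbon C6. C6 in turn holds the cyano group and a double bond to the methylene end C3. The allyl group runs from C2 through C5 to the methylene end C8.

The product `C/[N:1]=[C:6](\C#N)[CH2:3][CH2:8][CH:5]=[CH2:2]` shows what has to happen. C3-C8 forms and joins the two methylene ends of the chain. N1-C2 breaks and frees the allyl group from nitrogen. Around these two events the double bonds change places. C6-N1 rises to a double bond, while C3-C6 drops to a single bond. C2-C5 rises to a double bond, while C5-C8 drops to a single bond. One bond forms, one breaks, and four change their order, all in the same step. The methyl group stays on N1 and the cyano group stays on C6. At the saddle point the reacting atoms form a ring of six atoms, and the optimised structure has it as a chair.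

The convention for the energies comes next: the level is B3LYP-D3(BJ)/def2-SVP in the gas phase and the energies are given in electronic energy, unless something else is named; a barrier is counted from the reactant at its lowest located minimum. The saddle point and the minima on both sides were optimised at B3LYP-D3(BJ)/def2-SVP, and every other level enters as a single point on those geometries.

How high is the barrier of this step, and how far does the number depend on the level that is asked? Computed for this rearrangement, on the geometries optimised at B3LYP-D3(BJ)/def2-SVP, the saddle point's and those of the minima on both sides, the barrier in electronic energy above the reactant at its lowest located minimum in the gas phase comes to 33.5 kcal/mol at B3LYP-D3(BJ)/def2-SVP, 35.1 kcal/mol at M06-2X/6-311+G(d,p), 36.8 kcal/mol at ωB97M-V/def2-TZVP and 36.9 kcal/mol at ωB97X-D/6-311+G(d,p).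

What does the step give back between reactant and product? The geometry's own level has a reaction energy in electronic energy between the separate, relaxed molecules of the two sides at B3LYP-D3(BJ)/def2-SVP in the gas phase that comes to -5.9 kcal/mol. The single points begin with a reaction energy in electronic energy between the separate, relaxed molecules of the two sides at M06-2X/6-311+G(d,p)//B3LYP-D3(BJ)/def2-SVP in the gas phase that comes to -7.0 kcal/mol. Next stands a reaction energy in electronic energy between the separate, relaxed molecules of the two sides at ωB97M-V/def2-TZVP//B3LYP-D3(BJ)/def2-SVP in the gas phase that comes to -8.2 kcal/mol. The remaining level yields a reaction energy in electronic energy between the separate, relaxed molecules of the two sides at ωB97X-D/6-311+G(d,p)//B3LYP-D3(BJ)/def2-SVP in the gas phase that comes to -8.1 kcal/mol.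

By how much does each of the other levels differ in the barrier from the one that supplied the geometries? For the chair saddle point, in electronic energy in the gas phase, the change from B3LYP-D3(BJ)/def2-SVP to M06-2X/6-311+G(d,p)//B3LYP-D3(BJ)/def2-SVP raises the barrier, counted from the reactant at its lowest located minimum, by 1.5 kcal/mol. In electronic energy in the gas phase, the change from B3LYP-D3(BJ)/def2-SVP to ωB97M-V/def2-TZVP//B3LYP-D3(BJ)/def2-SVP raises the barrier, counted from the reactant at its lowest located minimum, by 3.2 kcal/mol. In electronic energy in the gas phase, the change from B3LYP-D3(BJ)/def2-SVP to ωB97X-D/6-311+G(d,p)//B3LYP-D3(BJ)/def2-SVP raises the barrier, counted from the reactant at its lowest located minimum, by 3.4 kcal/mol.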